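The difluoromethyl member: `FC(F)[C:8]#[N+:9][S-:3].C[C:7](c1cccnc1)=[CH2:2]>>C[C@@:7]1(c2cccnc2)[C:8](C(F)F)=[N:9][S:3][CH2:2]1`

The hydrogen member: `[CH:8]#[N+:9][S-:3].C[C:7](c1cccnc1)=[CH2:2]>>C[C@:7]1(c2cccnc2)[CH:8]=[N:9][S:3][CH2:2]1`

Taken from left to right as drawn, the one reaction is a 1,3-dipolar cycloaddition of a nitrile sulfide to an alkene and so is the other.

The single change between the two structures is one group: a difluoromethyl group in the difluoromethyl member, a hydrogen atom in the hydrogen member. On the left-hand side of each reaction stand two molecules. One is the nitrile sulfide, a three-atom chain of C8, N9 and S3, with C8 triple-bonded to N9, a formal positive charge on N9 and a formal negative charge on S3. The other, the same molecule in both members, is an alkene: C7 is double-bonded to the methylene carbon C2 and bears a methyl group and a pyridine ring. On the right-hand side of each reaction stands one molecule with no formal charges. Its core is a five-membered ring of three carbon atoms, a nitrogen atom and a sulfur atom, the nitrogen and sulfur atoms being bonded to each other. Two new bonds appear in both members: C8-C7 forms between the carbon end of the nitrile sulfide and the substituted alkene carbon, and S3-C2 forms between its sulfur end and the methylene carbon. C7-C2 drops to a single bond. C8-N9, triple on the left, is drawn double on the right. No bond between two atoms is lost entirely. The changed group stands on C8 on both sides of each reaction, directly on an atom whose bonds change.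

Two reaction energies within 1.0 kcal/mol of each other are too close to call; otherwise the more negative one is named as the lower; both reaction energies are defined alike: the difference between the separate, relaxed molecules of the two sides, with the left-hand side subtracted; the structures of reactants and products were optimised once, at B3LYP-D3(BJ)/def2-SVP, and both levels use them; what is compared throughout is the electronic reaction energy in the gas phase.

At M06-2X/def2-TZVP, -51.5 kcal/mol is computed as the reaction energy of the difluoromethyl member, -44.7 kcal/mol as that of the hydrogen member, so that the difluoromethyl member lies 6.8 kcal/mol lower.

At ωB97M-V/def2-TZVP the reaction energy of the difluoromethyl member is -57.5 kcal/mol and that of the hydrogen member -50.2 kcal/mol: the difluoromethyl member is lower in reaction energy by 7.3 kcal/mol.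

The difference, the hydrogen member's reaction energy less the difluoromethyl member's, is itself a reaction energy: that of a formal exchange, the hydrogen member's reaction run forwards and the difluoromethyl member's run backwards.

On going from M06-2X/def2-TZVP to ωB97M-V/def2-TZVP the reaction energy of the difluoromethyl member shifts by -6.0 kcal/mol, the one of the hydrogen member by -5.5 kcal/mol; the difference was +6.8 kcal/mol and becomes +7.3 kcal/mol: a change of 0.5 kcal/mol.

The count for this class covers 1,131 pairs built from 621 reactions: a pair's difference changes by a median of 0.4 kcal/mol, against 6.0 kcal/mol for a reaction energy alone, both as sizes; in eight pairs out of ten the change is 0.8 kcal/mol or less; ranking is possible at M06-2X/def2-TZVP for 890 pairs: at ωB97M-V/def2-TZVP the ranking comes out the same in 823, opposite in none, too close to call in 67; this pair was itself counted.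

If a further pair from the class is to be judged, take the difference at ωB97M-V/def2-TZVP to be its value at M06-2X/def2-TZVP: within 0.8 kcal/mol of that value eight times out of ten; of the 890 ranked pairs the ranking survives in 823; for a single reaction energy the median shift is 6.0 kcal/mol, two times the difference's 0.4 kcal/mol or more; the 0.8 kcal/mol reflects how the differences scatter, not how accurate either level is.

Held against that rule, this pair's difference changes by 0.5 kcal/mol, within the rule's 0.8 kcal/mol; the difluoromethyl member stays the lower member, at M06-2X/def2-TZVP and at ωB97M-V/def2-TZVP.

How often such an estimate holds was counted on some computed cases of the class; for further cases it may hold less often.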